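`C[C@H:9]1[O:4][CH:7]=[C:8]1c1cccnc1`

Oxete notes: one step, one saddle point, several barriers. The ring as drawn has four atoms: O4, C7, C8 and C9. C9 carries a methyl group and a hydrogen and is bonded to O4. C8 carries the pyridine ring, joined through a ring carbon. C7 carries only a hydrogen and is double-bonded to C8. The reaction: `C[C@H:9]1[O:4][CH:7]=[C:8]1c1cccnc1>>C/[CH:9]=[C:8](/c1cccnc1)[CH:7]=[O:4]`. As drawn, from left to right, this step is a four-electron ring opening of a 2H-oxete. Reading across the arrow, O4-C9 breaks, O4-C7 rises to a double bond, C8-C9 rises to a double bond, and C7-C8 drops to a single bond. The ring is gone at the end, and the methyl group and the pyridine ring both sit on the new carbon-carbon double bond.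

Two questions for later me. How high is the climb to the saddle point? And when somebody quotes "the barrier" of this step, which number do they mean, given that one saddle point carries several?

Start with the convention: energies are given in electronic energy at ωB97M-V/def2-TZVP//B3LYP-D3(BJ)/def2-SVP in the gas phase, unless something else is named, and a barrier is counted from the minimum at the reactant end of the path. On that footing the ring opening has a barrier of 31.5 kcal/mol in electronic energy above the minimum at the reactant end of the path at ωB97M-V/def2-TZVP//B3LYP-D3(BJ)/def2-SVP in the gas phase.

Next on the ladder is zero-point energy, with the same saddle point and the same minimum. Here the step has a barrier of 29.7 kcal/mol in electronic energy with zero-point energy above the minimum at the reactant end of the path at ωB97M-V/def2-TZVP//B3LYP-D3(BJ)/def2-SVP in the gas phase. In shift form, going from electronic energy to electronic energy with zero-point energy at B3LYP-D3(BJ)/def2-SVP in the gas phase lowers the barrier, counted from the minimum at the reactant end of the path, by 1.8 kcal/mol.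

Enthalpy is the next stop, where the step has a barrier of 29.6 kcal/mol in enthalpy above the minimum at the reactant end of the path at ωB97M-V/def2-TZVP//B3LYP-D3(BJ)/def2-SVP in the gas phase. As a shift, going from electronic energy to enthalpy at B3LYP-D3(BJ)/def2-SVP in the gas phase lowers the barrier, counted from the minimum at the reactant end of the path, by 1.9 kcal/mol.

Now free energy. The free energy of activation is the free-energy difference between the saddle point and the reactant minimum, the quantity that enters the rate constant in transition-state theory. In the harmonic treatment the step has a barrier of 29.8 kcal/mol in free energy (harmonic, 1 atm) above the minimum at the reactant end of the path at ωB97M-V/def2-TZVP//B3LYP-D3(BJ)/def2-SVP in the gas phase. With the low modes treated separately, the calculation arrives at a barrier of 29.7 kcal/mol in free energy (low modes after Grimme, 1 atm) above the minimum at the reactant end of the path at ωB97M-V/def2-TZVP//B3LYP-D3(BJ)/def2-SVP in the gas phase.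

The last switch is the standard state. The harmonic treatment then comes to a barrier of 29.8 kcal/mol in free energy (harmonic, 1 M) above the minimum at the reactant end of the path at ωB97M-V/def2-TZVP//B3LYP-D3(BJ)/def2-SVP in the gas phase. The low-mode treatment comes to a barrier of 29.7 kcal/mol in free energy (low modes after Grimme, 1 M) above the minimum at the reactant end of the path at ωB97M-V/def2-TZVP//B3LYP-D3(BJ)/def2-SVP in the gas phase. For that last kind, going from electronic energy to free energy (low modes after Grimme, 1 M) at B3LYP-D3(BJ)/def2-SVP in the gas phase lowers the barrier, counted from the minimum at the reactant end of the path, by 1.8 kcal/mol.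

The step ends at the open chain `C/[CH:9]=[C:8](\[CH:7]=[O:4])c1cccnc1`, with O4 double-bonded to C7 and C8 double-bonded to C9. The ring opening has a reaction energy in electronic energy between the minima at the two ends of the path at B3LYP-D3(BJ)/def2-SVP in the gas phase that comes to -21.1 kcal/mol. It also has a reaction energy in electronic energy between the minima at the two ends of the path at ωB97M-V/def2-TZVP//B3LYP-D3(BJ)/def2-SVP in the gas phase that comes to -18.6 kcal/mol.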